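`CC(=O)[N-:4]/[N+:3](C)=[N:6]/C(F)F.Br[C:8]#[CH:7]>>CC(=O)[N:4]1[N:3](C)[N:6](C(F)F)[CH:7]=[C:8]1Br`

`CC(=O)[N-:4]/[N+:3](C)=[N:6]/C(F)F.C[C:8]#[CH:7]>>CC(=O)[N:4]1[N:3](C)[N:6](C(F)F)[CH:7]=[C:8]1C`

The pair shown is made of two reactions of a single class: from left to right as drawn, a 1,3-dipolar cycloaddition of an azimine to an alkyne each time.

Both reactions have the same azimine on the left-hand side: a chain of three nitrogen atoms, with N3 at its centre bearing the formal positive charge and a methyl group, N4 at one end bearing the formal negative charge and an acetyl group, and N6 at the other end bearing a difluoromethyl group and joined to N3 by a double bond. Beside it stands an alkyne, whose triple bond C7-C8 has a hydrogen atom on C7. The right-hand side of each reaction is one molecule, a five-membered ring of N4, N3, N6, C7 and C8. Two bonds are present there that the left-hand side lacks: N6-C7 and N4-C8, each a new bond of the ring. No bond breaks as drawn. N6-N3 drops to a single bond, C7-C8 drops to a double bond, and the formal charges on N3 and N4 are gone. The one group that is changed is the substituent on C8: a bromine atom in the bromo member, a methyl group in the methyl member. On the left-hand side it sits on an alkyne carbon, on the right-hand side on a ring carbon; on both sides that carbon is C8, itself an atom whose bonds change.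

For both members the reaction energy is taken between the separate, relaxed molecules of the two sides, right-hand side less left-hand side; gas phase and electronic energy are common to the four reaction energies; lower means further towards the negative; at 1.0 kcal/mol or less apart, two reaction energies are too close to call; the structures of reactants and products were optimised once, at B3LYP-D3(BJ)/def2-SVP, and both levels use them. Taken at M06-2X/def2-TZVP, the reaction energy is -67.6 kcal/mol in the bromo member's case and -64.0 kcal/mol in the methyl member's; the two differ by 3.6 kcal/mol, with the bromo member the lower. The bromo member has a reaction energy of -71.0 kcal/mol at ωB97M-V/def2-TZVP, the methyl member one of -65.7 kcal/mol; the bromo member's reaction energy is the lower of the two, by 5.3 kcal/mol. The difference, the methyl member's reaction energy less the bromo member's, is itself a reaction energy: that of a formal exchange, the methyl member's reaction run forwards and the bromo member's run backwards. As the level changes, the bromo member's reaction energy shifts by -3.4 kcal/mol, the methyl member's by -1.7 kcal/mol; with its sign, the difference is +3.6 kcal/mol before and +5.3 kcal/mol after the change, 1.7 kcal/mol apart. For this class the count runs over 570 pairs, which draw on 377 reactions: signs aside, the median is 2.8 kcal/mol for a reaction energy's shift and 0.3 kcal/mol for a difference's change, and 0.7 kcal/mol bounds the change in eight pairs out of ten; a lower member is named at M06-2X/def2-TZVP in 473 pairs; at ωB97M-V/def2-TZVP that member stays lower in 444, gives way in none, and the call is too close in 29; that count includes this pair. Looking ahead to the next pair of this class, estimate the difference at ωB97M-V/def2-TZVP by the one at M06-2X/def2-TZVP; eight times out of ten the two lie within 0.7 kcal/mol; of the 473 ranked pairs the ranking survives in 444; single reaction energies are shifted at least twice as much, 2.8 kcal/mol against 0.3 kcal/mol in the median; the counts compare one setting with the other and give no verdict on either level. For this pair the rule is off by 1.7 kcal/mol, a miss outside the 0.7 kcal/mol that covers eight pairs in ten; and the bromo member keeps the lower reaction energy from M06-2X/def2-TZVP to ωB97M-V/def2-TZVP.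

How often such an estimate holds was counted on some computed cases of the class; for further cases it may hold less often.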